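`O=c1o[cH:5][cH:6][cH:4][c:1]1F.c1coc([C:7]#[CH:3])c1>>O=C1O[C@H:5]2[CH:6]=[CH:4][C@:1]1(F)[C:7](c1ccco1)=[CH:3]2`

`O=c1o[cH:5][cH:6][cH:4][c:1]1Cl.c1coc([C:7]#[CH:3])c1>>O=C1O[C@@H:5]2[CH:6]=[CH:4][C@@:1]1(Cl)[C:7](c1ccco1)=[CH:3]2`

One class holds both reactions shown: taken from left to right as drawn, either one is a Diels-Alder reaction of a 2-pyrone with an alkyne.

Same in the fluoro member and the chloro member: the alkyne partner, with a furan ring on C7 and a hydrogen on C3. The left-hand side of each reaction holds two molecules, that alkyne and a halogenated pyrone, a six-membered ring with one ring oxygen and a ring carbonyl. Going round the pyrone from the ring oxygen: C5, C6, C4, C1, then the carbonyl carbon. The right-hand side of each holds one molecule, a bicyclic lactone.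

Two bonds form, for both members: C1-C7 and C5-C3. The product has a new carbon ring of six atoms, spanned by the carbonyl-oxygen bridge. No connection between two atoms is gone outright. Reading the pyrone with double bonds at C1-C4 and C6-C5, C1-C4 drops to a single bond, C6-C5 drops to a single bond, and C4-C6 rises to a double bond. The triple bond C7-C3 drops to a double bond.

The one group changed: the fluorine atom of the fluoro member is a chlorine atom in the chloro member. On the left-hand side it sits on C1, a pyrone ring carbon next to the carbonyl carbon, and C1 is itself an atom whose bonds change. On the right-hand side it sits on C1 as a ring-junction carbon, bonded to C7, C4 and the carbonyl carbon. C5, the other atom taking a new bond, lies across the pyrone ring from the group.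

Structures are not part of the comparison: reactants and products are the gas-phase ones in both media; right-hand side less left-hand side, taken between the separate, relaxed molecules of the two sides: that is either member's reaction energy; which member has the lower, that is the more negative, reaction energy is said only for differences above 1.0 kcal/mol; the reaction energies compared are electronic ones, from the single level B3LYP-D3(BJ)/def2-SVP.

The fluoro member has a reaction energy of -41.2 kcal/mol in the gas phase, the chloro member one of -36.6 kcal/mol: the fluoro member is lower in reaction energy by 4.6 kcal/mol.

In a conductor-like polarizable continuum model of toluene, -39.9 kcal/mol is computed as the reaction energy of the fluoro member, -35.2 kcal/mol as that of the chloro member: the fluoro member is lower in reaction energy by 4.7 kcal/mol.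

Subtracting the fluoro member's reaction energy from the chloro member's gives the energy of a formal exchange: the chloro member's reaction forwards, the fluoro member's backwards.

Between the gas phase and the conductor-like model of toluene the shifts in reaction energy are +1.3 kcal/mol for the fluoro member, +1.4 kcal/mol for the chloro member: the difference goes from +4.6 kcal/mol to +4.7 kcal/mol, a change of 0.1 kcal/mol.

Within the class (533 counted pairs from 315 reactions), 0.3 kcal/mol is the median size of a difference's change, 1.1 kcal/mol that of a reaction energy's shift; in eight pairs out of ten the change is 0.5 kcal/mol or less; ranking is possible in the gas phase for 414 pairs: in the conductor-like model of toluene the ranking comes out the same in 395, opposite in none, too close to call in 19; this pair was itself counted.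

In the case of one more pair from this class, the difference in the gas phase serves as the estimate in the conductor-like model of toluene, to within 0.5 kcal/mol eight times out of ten; the ranking is kept in 395 of 414 ranked pairs; one reaction energy alone shifts by 1.1 kcal/mol in the median, at least double the 0.3 kcal/mol of a difference; whether the continuum model is right in itself, these counts do not say.

Held against that rule, this pair's difference changes by 0.1 kcal/mol, within the rule's 0.5 kcal/mol; and the fluoro member keeps the lower reaction energy from the gas phase to the conductor-like model of toluene.

How often such an estimate holds was counted on some computed cases of the class; for further cases it may hold less often.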